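`C=[C:7]([NH:1][C:4]#N)[NH:2]C`

What does replacing a hydrogen on N2 by a methyl group do to the step in which N2 moves from C7 to C4?

As drawn, C7 carries a methylene end, N1 and N2 in both molecules. N1 bears one hydrogen and the cyano group, whose carbon is C4. N2 bears a methyl group and one hydrogen in `C=[C:7]([NH:2]C)[NH:1][C:4]#N`, and two hydrogens in `C=[C:7]([NH2:2])[NH:1][C:4]#N`. The group that varies stands directly on N2, an atom that gains one bond and loses another. N2-C4 forms, N1-C4 breaks and N2-C7 breaks. N1-C7 rises to a double bond. The reacting atoms C7, N1, C4 and N2 form a ring of four atoms at the transition state. One product, `C=[C:7]=[NH:1]`, holds C7 and N1 in both members. The other holds N2 and C4: `CNC#N` from the methyl member and `N#CN` from the hydrogen member.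

The forecaster reasoned that a methyl group would make N2 a better donor toward C4. It expected the bond from N2 to C4 to form more readily. It judged that this electronic effect would outweigh the cost of the added group. It concluded that the methyl member would have the lower barrier. The forecaster expected the gap to stay limited because the influence of the group would pass through one nitrogen, and it reasoned that the ring common to both members would govern the reaction.

Energies are given in electronic energy at ωB97M-V/def2-TZVP//B3LYP-D3(BJ)/def2-SVP in the gas phase, unless something else is named, and a barrier is counted from the minimum at the reactant end of the path. On the direction of the effect, the blind forecast that the methyl member would have the lower barrier holds: the barrier in electronic energy above the minimum at the reactant end of the path at ωB97M-V/def2-TZVP//B3LYP-D3(BJ)/def2-SVP in the gas phase for the hydrogen member, 68.8 kcal/mol, is higher than that for the methyl member, 61.3 kcal/mol. The blind forecast of 2.0 kcal/mol for the gap by which the methyl member would lie below the other, both barriers taken in electronic energy above the minimum at the reactant end of the path at ωB97M-V/def2-TZVP//B3LYP-D3(BJ)/def2-SVP in the gas phase, came out 5.5 kcal/mol too small. From the hydrogen member to the methyl member, the barrier in electronic energy above the minimum at the reactant end of the path at ωB97M-V/def2-TZVP//B3LYP-D3(BJ)/def2-SVP in the gas phase of the methyl member lies 7.5 kcal/mol below that of the hydrogen member.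

What do the two transition states look like, bond by bond? Bond orders are Wiberg bond orders in the IAO basis and charges are IAO charges, at B3LYP-D3(BJ)/def2-SVP. The methyl group stands on N2. Next come the two bonds at that atom. For the new bond at N2, N2-C4 at the transition state of the hydrogen member, 1.43 Å, and that bond at the transition state of the methyl member, 1.42 Å, are about the same. For the old bond at N2, C7-N2 at the transition state of the hydrogen member, 1.56 Å, and N2-C7 at the transition state of the methyl member, 1.57 Å, are about the same. The remaining bond is N1-C4, which holds the cyano group on N1. N1-C4 at the transition state of the hydrogen member, 2.14 Å, is shorter than that bond at the transition state of the methyl member, 2.22 Å.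

How far has each bond come? At the transition state of the hydrogen member, N2-C4 is further along than C7-N2, and at the transition state of the hydrogen member, C7-N2 is less advanced than N1-C4. N1-C4 and N2-C4 are about equally far along at the transition state of the hydrogen member. At the transition state of the methyl member, N2-C4 is further along than N2-C7, and at the transition state of the methyl member, N1-C4 is further along than N2-C7. The transition state is late in both members.

What do the atoms of the ring carry? At the two carbons, the charge on C4 at the transition state of the hydrogen member, 0.20 e, and that at the transition state of the methyl member, 0.21 e, are about the same, and the charge on C7 at the transition state of the hydrogen member, 0.22 e, and that at the transition state of the methyl member, 0.22 e, are about the same. At N2, the atom that bears the varied group, the charge on N2 at the transition state of the hydrogen member, -0.21 e, is more negative than that at the transition state of the methyl member, -0.08 e.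

Where does the step end? The reaction energy in electronic energy between the minima at the two ends of the path at ωB97M-V/def2-TZVP//B3LYP-D3(BJ)/def2-SVP in the gas phase for the hydrogen member, 18.9 kcal/mol, and that for the methyl member, 19.6 kcal/mol, are about the same.

Does the N1-C4 distance at the transition state go along with the barrier here?

In this pair the lower barrier in electronic energy above the minimum at the reactant end of the path at ωB97M-V/def2-TZVP//B3LYP-D3(BJ)/def2-SVP in the gas phase goes with the longer N1-C4 distance at the transition state.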